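Start with what is drawn: `[O:2]1[CH:5]([CH:4]=[CH2:3])[CH:1]1[NH2:9]>>[O:2]=[CH:1]/[CH:5]=[CH:4]\[CH2:3][NH2:9]`. The three-membered ring holds O2, C1 and C5. C1 carries the amino group through N9, and C5 carries a vinyl group, in which C4 is joined to the end carbon C3 by a double bond. On the product side O2 is the aldehyde oxygen on C1, C5 and C4 share the double bond, and N9 sits on C3. So C5-O2 breaks, N9-C1 breaks and C3-N9 forms, while C3-C4 drops to a single bond and both C5-C4 and C1-O2 rise to double bonds.

From these structures the forecaster reasoned that ring opening would start the path. The forecaster argued that the vinyl group on C5 would spread the positive character building at C5, and that the lone pair on N9 would push electrons through C1 toward the leaving oxygen. It expected C5-O2 to stretch and break well before anything happened at N9. The forecaster expected the amino group to swing from C1 to C3 only once the allyl system was open. That would make two stages: a ring opening, then a shift of nitrogen across the allyl unit. The forecaster judged that the transition state should sit at the ring opening and be central. The forecaster concluded that breaking a carbon-oxygen bond and a carbon-nitrogen bond in a neutral molecule with no outside help would be costly.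

Now to the calculation: the level is B3LYP-D3(BJ)/def2-SVP in the gas phase and the energies are given in electronic energy, unless something else is named; a barrier is counted from the minimum at the reactant end of the path. The charges are IAO charges and the bond orders are of Wiberg's kind, in the IAO basis.

Take C3-N9, C5-O2 and N9-C1 as the bonds to watch: at 2% of the stretch of the path in which the bonds change the electronic energy at B3LYP-D3(BJ)/def2-SVP in the gas phase is 17.2 kcal/mol above the minimum at the reactant end of the path, with C3-N9 at 2.52 Å (bond order 0.05), C5-O2 at 1.57 Å (0.85), N9-C1 at 1.43 Å (1.03).

Where does the transition state lie? The transition state comes at 35% of the stretch of the path in which the bonds change. The blind forecast that the transition state would be central holds: judged by how far the bond changes have come at the transition state, 41% on average (under 40% early, over 60% late), the transition state is central; the per cent of the stretch says where it lies on the way, which is another measure.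

How high is the climb to it? The calculation gives a barrier of 54.3 kcal/mol in electronic energy above the minimum at the reactant end of the path at ωB97M-V/def2-TZVP//B3LYP-D3(BJ)/def2-SVP in the gas phase. Alongside it comes a barrier of 48.0 kcal/mol in electronic energy above the minimum at the reactant end of the path at B3LYP-D3(BJ)/def2-SVP in the gas phase. The blind forecast of 45.0 kcal/mol for the barrier in electronic energy above the minimum at the reactant end of the path at B3LYP-D3(BJ)/def2-SVP in the gas phase came out 3.0 kcal/mol too low.

Do the two breaking bonds change together or one after the other? The blind forecast that C5-O2 would change before N9-C1 along the path holds: along the path N9-C1 lags behind C5-O2. C5-O2 reaches half of its change at 28% of the stretch of the path in which the bonds change, and N9-C1 reaches half of its change at 67% of that stretch. For the new bond, C3-N9 reaches half of its change at 40% of that stretch. As for the shape of the whole path, the blind forecast that the path would run in two stages does not hold: the path runs in one stage.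

Now look again at C3-N9, C5-O2 and N9-C1: at 75% of the stretch of the path in which the bonds change the electronic energy at B3LYP-D3(BJ)/def2-SVP in the gas phase is 3.4 kcal/mol above the minimum at the reactant end of the path, with C3-N9 at 1.48 Å (bond order 0.99), C5-O2 at 2.32 Å (0.08), N9-C1 at 1.82 Å (0.44).

At 75% of that stretch the path is not yet at its end: the energy there lies 20.8 kcal/mol above the minimum at the product end of the path. The step has a reaction energy in electronic energy between the minima at the two ends of the path at B3LYP-D3(BJ)/def2-SVP in the gas phase that comes to -17.4 kcal/mol.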